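A forecaster looking at the two structures would first ask which atoms of the ring can meet the alkyne carbons. The drawing settles it: `O=c1o[cH:9][cH:1][cH:8][cH:4]1.C[C:5]#[C:6]C(F)(F)F>>C[C:5]1=[C:6](C(F)(F)F)[C@@H:4]2C(=O)O[C@H:9]1[CH:1]=[CH:8]2`. As drawn, from left to right, this step is a Diels-Alder reaction of a 2-pyrone with an alkyne. Partner A is `O=c1[cH:4][cH:8][cH:1][cH:9]o1`, which bears C1, C4, C8 and C9, and partner B is `C[C:5]#[C:6]C(F)(F)F`, which bears C5 and C6. In partner A, C9 carries the ring oxygen and C4 stands next to the carbonyl carbon. In partner B, C5 bears the methyl group and C6 the trifluoromethyl group. C4-C6 and C9-C5 are the new bonds, and both form in the same step.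

The forecaster reasoned that the trifluoromethyl group would polarise the alkyne and leave C5 as the more electrophilic end. The forecaster expected the oxygen-bearing C9 to close on C5 first, which would make C9-C5 the shorter forming bond. The forecaster argued that C4-C6 should trail, since the carbonyl next to C4 and the trifluoromethyl group on C6 would both work against that contact. The forecaster thought that the linear alkyne carbons would resist bending and that the pyrone would give up stabilisation on the way to the transition state. The forecaster expected the loss of translational and rotational freedom in a two-molecule step to add to the free-energy barrier. The forecaster concluded that the forming bonds would mark a central transition state.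

What has to be known before any length means anything? Whether the two partners meet at a true saddle point. The calculation locates one, with a single imaginary frequency of 443i cm-1.

Which distances does that structure have? The forming bond at C4 comes in with a C4-C6 distance of 2.23 Å at the transition state. The forecast of 2.38 Å for C4-C6 is 0.15 Å longer than the calculated value and counts as a hit. At the oxygen-bearing end, the optimised structure has a C9-C5 distance of 2.27 Å. The forecast of 2.18 Å for C9-C5 is 0.09 Å shorter than the calculated value and counts as a hit. Where do these bonds finish? The product carries a C4-C6 distance of 1.53 Å at the product end of the path and a C9-C5 distance of 1.53 Å. And the motion across the saddle? C4-C6 makes up 41% of the stretching of the two forming bonds in the imaginary mode, and C9-C5 makes up 59% of the stretching of the two forming bonds in the imaginary mode.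

Distances by themselves give no measure of progress, so a second yardstick is needed. Charges are IAO charges and bond orders are Wiberg bond orders in the IAO basis, at B3LYP-D3(BJ)/def2-SVP. The saddle point has a bond order of 0.31 for C4-C6 at the transition state and a bond order of 0.30 for C9-C5. The alkyne link stands at a bond order of 2.38 for C6-C5. Around the ring, the computed structure has a bond order of 1.43 for C8-C1, a bond order of 1.41 for C4-C8 and a bond order of 1.40 for C1-C9. How far along is that? On average the two forming bonds stand at 32% of their change in bond order. The blind forecast that the transition state would be central does not hold: the saddle point is early. As for the pair of new bonds, at the transition state, C4-C6 and C9-C5 are about equally far along.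

What remains is the price of reaching that structure, and what the step returns. The level is B3LYP-D3(BJ)/def2-TZVP//B3LYP-D3(BJ)/def2-SVP in the gas phase and the energies are given in free energy (harmonic, 1 atm), unless something else is named; a barrier is counted from the separated molecules. The step as a whole has a -13.7 kcal/mol reaction energy in free energy (harmonic, 1 atm) between the separate, relaxed molecules of the two sides at B3LYP-D3(BJ)/def2-TZVP//B3LYP-D3(BJ)/def2-SVP in the gas phase. For the climb in electronic energy, the 17.5 kcal/mol of electronic energy to distort partner A, the 15.3 kcal/mol of electronic energy to distort partner B and the electronic interaction energy of -14.6 kcal/mol between them add up to the barrier of 18.2 kcal/mol in electronic energy above the separated molecules at B3LYP-D3(BJ)/def2-SVP in the gas phase. How high is the climb in free energy? On the geometries optimised at B3LYP-D3(BJ)/def2-SVP, the saddle point's and those of the minima on both sides, the barrier in free energy (harmonic, 1 atm) above the separated molecules in the gas phase comes to 31.9 kcal/mol at B3LYP-D3(BJ)/def2-SVP, 40.9 kcal/mol at B3LYP/6-31G(d), 31.2 kcal/mol at B3LYP-D3(BJ)/6-31G(d), 29.7 kcal/mol at PBE0-D3(BJ)/def2-SVP and 35.8 kcal/mol at B3LYP-D3(BJ)/def2-TZVP. The blind forecast of 32.0 kcal/mol for the barrier in free energy (harmonic, 1 atm) above the separated molecules at B3LYP-D3(BJ)/def2-TZVP//B3LYP-D3(BJ)/def2-SVP in the gas phase lies 3.8 kcal/mol under the calculated value. For steps of this kind the more reliable ωB97M-V/def2-TZVP puts the reaction energy about 9 kcal/mol lower than B3LYP-D3(BJ)/def2-TZVP does, which would make it about -23 kcal/mol in free energy for this step.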